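Student: when this nitrone meets this alkene, which end of the alkene goes to which end of the nitrone, and how high is each barrier?

Tutor: Start with the drawing, since it already tells you a good deal. The nitrone is `C/[CH:6]=[N+:1](/C)[O-:4]`. Its carbon C6 carries one methyl group and one hydrogen and is double-bonded to N1. N1 carries a methyl group of its own and a formal positive charge, and O4 next to it carries a formal negative charge and no group at all. The alkene is `C[C:3](C)=[CH2:5]`. Its carbon C3 carries two methyl groups, and C5 is a bare methylene end.

Now the fork. The nitrone offers C6 and O4 as its two ends, and the alkene offers C3 and C5, so there are two ways to join them. On the substituted carbon at oxygen path, drawn as `C/[CH:6]=[N+:1](/C)[O-:4].C[C:3](C)=[CH2:5]>>C[C@@H:6]1[N:1](C)[O:4][C:3](C)(C)[CH2:5]1`, C6-C5 forms and O4-C3 forms, giving `C[C@H]1CC(C)(C)ON1C`. On the substituted carbon at carbon path, drawn as `C/[CH:6]=[N+:1](/C)[O-:4].C[C:3](C)=[CH2:5]>>C[C@@H:6]1[N:1](C)[O:4][CH2:5][C:3]1(C)C`, C6-C3 forms and O4-C5 forms, giving `C[C@@H:6]1[N:1](C)[O:4][CH2:5][C:3]1(C)C`. Each product is a five-membered ring that keeps N1 and O4 bonded to each other. On either path C6-N1 drops to a single bond, and the former alkene bond between C3 and C5 drops to a single bond as well.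

What would someone expect from the structures alone? The forecaster reasoned that the two methyl groups on C3 would push electron density toward C5 and would make C5 the nucleophilic end. It reasoned that C6 would be the electrophilic end of the nitrone and that O4 would be the nucleophilic end. It thought that C3 would tolerate partial positive charge. The forecaster expected that C5 would pair with C6 and that O4 would pair with C3. The forecaster argued that a new C6-C3 bond would bring the methyl groups of both carbons around one forming bond. It thought that the small oxygen would take on C3 at little cost. The forecaster judged that these two arguments would reinforce each other. The forecaster expected that the substituted carbon at oxygen path would have the lower barrier, and it guessed a figure for the gap.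

Before any energy appears, one convention: unless the sentence names something else, read every energy as electronic energy at ωB97M-V/def2-TZVP on geometries from B3LYP-D3(BJ)/def2-SVP in the gas phase and every barrier as measured from the separated molecules. Turning to the ordering of the two paths, the blind forecast that the substituted carbon at oxygen path would have the lower barrier holds: the barrier in electronic energy above the separated molecules at ωB97M-V/def2-TZVP//B3LYP-D3(BJ)/def2-SVP in the gas phase on the substituted carbon at carbon path, 22.3 kcal/mol, is higher than that on the substituted carbon at oxygen path, 15.9 kcal/mol. As for the size of the separation, the blind forecast of 4.0 kcal/mol for the gap by which the substituted carbon at oxygen path would lie below the other, both barriers taken in electronic energy above the separated molecules at ωB97M-V/def2-TZVP//B3LYP-D3(BJ)/def2-SVP in the gas phase, came out 2.4 kcal/mol too small. In the calculation, the barrier in electronic energy above the separated molecules at ωB97M-V/def2-TZVP//B3LYP-D3(BJ)/def2-SVP in the gas phase of the substituted carbon at carbon path lies 6.4 kcal/mol above that of the substituted carbon at oxygen path. The substituted carbon at oxygen path is favoured over the substituted carbon at carbon path, of the paths computed.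

Now the transition states themselves, and one definition for them: by bond order is meant the Wiberg bond order in the IAO basis, at B3LYP-D3(BJ)/def2-SVP. At each transition state the reacting atoms form a ring of five atoms. How far have the forming bonds come on each path?

Take the substituted carbon at oxygen path. There, C6-C5 has made 41% of its change in bond order at the transition state of the substituted carbon at oxygen path, and O4-C3 has made 33% of its change in bond order. Putting the pair into one figure, on average the two forming bonds stand at 37% of their change in bond order. The transition state of the substituted carbon at oxygen path is early.

Then go to the substituted carbon at carbon path. Here, C6-C3 has made 42% of its change in bond order at the transition state of the substituted carbon at carbon path, and O4-C5 has made 40% of its change in bond order. For this pair, on average the two forming bonds stand at 41% of their change in bond order. The transition state of the substituted carbon at carbon path is central.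

Set the two saddle points next to each other and ask two questions. What about the overall progress of the bonds? The mean share of their change in bond order that the two forming bonds have made at the transition state of the substituted carbon at oxygen path, 37%, and that at the transition state of the substituted carbon at carbon path, 41%, are about the same. And how evenly do the two new bonds form at each saddle point? The synchronicity at the transition state of the substituted carbon at oxygen path, 0.90, is smaller than that at the transition state of the substituted carbon at carbon path, 0.98.

What about the products at the far end of each path? The reaction energy in electronic energy between the separate, relaxed molecules of the two sides at ωB97M-V/def2-TZVP//B3LYP-D3(BJ)/def2-SVP in the gas phase on the substituted carbon at oxygen path, -35.0 kcal/mol, is lower than that on the substituted carbon at carbon path, -26.8 kcal/mol.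

One comparison remains for the two barriers: the barrier in electronic energy above the separated molecules at B3LYP-D3(BJ)/def2-SVP in the gas phase on the substituted carbon at carbon path, 16.2 kcal/mol, is higher than that on the substituted carbon at oxygen path, 10.0 kcal/mol.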